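`C[Si](C)(C)[C:4]1=[C:5](C#N)[C:2](=[O:1])[C:6](=[O:9])[O:10]1`

A trimethylsilyl group sits on C4 and a cyano group on C5, and these two carbons share the ring double bond. C5 is bonded to C2, a carbonyl carbon bearing O1. C2 is bonded in turn to C6, a second carbonyl carbon bearing O9, and C6 is tied through the ring oxygen O10 back to C4. The step as drawn is `C[Si](C)(C)[C:4]1=[C:5](C#N)[C:2](=[O:1])[C:6](=[O:9])[O:10]1>>C[Si](C)(C)[C:4]([C:5](C#N)=[C:2]=[O:1])=[O:10].[C-:6]#[O+:9]`. As drawn, from left to right, this step is a loss of carbon monoxide from a furan-2,3-dione to an alpha-oxoketene.

Which bonds must go? O10-C6 and C6-C2 break, and C6 leaves with O9. C5-C4 drops to a single bond, while C2-C5 and O10-C4 each rise to a double bond and C6-O9 rises to a triple bond. C4 ends up as a carbonyl carbon bearing the trimethylsilyl group, and C2 as the central carbon of a ketene group, bonded to O1 and C5.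

Which of the two should give way sooner? The forecaster expected C6-C2 to stretch first, since a bond between two carbonyl carbons should be weak. The cyano group on C5 should help that cleavage by stabilising the cumulene character developing at C5 and C2. The silyl group on C4 should tolerate the ketone character building at O10. The cleavage of O10-C6 would then lag behind and finish on the descent. The forecaster pictured one saddle point with a second stage behind it. It concluded that the transition state would be central, with C6-C2 stretched and O10-C6 only beginning to lengthen. The forecaster reasoned that the weak carbon-carbon bond would hold the barrier down.

Now the path itself. The level is B3LYP-D3(BJ)/def2-SVP in the gas phase, the energies are given in electronic energy and a barrier is counted from the minimum at the reactant end of the path, unless something else is named. Bond orders are Wiberg bond orders in the IAO basis. Start at C6, the carbon that both breaking bonds share. 2% into the stretch of the path in which the bonds change, the electronic energy at B3LYP-D3(BJ)/def2-SVP in the gas phase stands at 4.8 kcal/mol above the minimum at the reactant end of the path; O10-C6 is 1.49 Å long (bond order 0.85), C6-C2 is 1.62 Å long (0.83).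

Where does the transition state lie? The transition state comes at 56% of the stretch of the path in which the bonds change. C6 is again the atom to look at. 56% into the stretch of the path in which the bonds change, the electronic energy at B3LYP-D3(BJ)/def2-SVP in the gas phase stands at 30.0 kcal/mol above the minimum at the reactant end of the path; O10-C6 is 2.17 Å long (bond order 0.19), C6-C2 is 2.21 Å long (0.27). The blind forecast that the transition state would be central does not hold: at the transition state the two breaking bonds stand, on average, at 76% of their change in bond order; under 40% counts as early and over 60% as late, so it is late; the per cent of the stretch measures something else, the place on the way.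

In which order do O10-C6 and C6-C2 change? The blind forecast that C6-C2 would change before O10-C6 along the path does not hold: along the path O10-C6 changes before C6-C2. O10-C6 is half changed at 25% of the stretch of the path in which the bonds change, and C6-C2 is half changed at 42% of that stretch.

How many stages does the path have? The blind forecast that the path would run in two stages does not hold: along the path the bonds change in one stage.

How high is the barrier? The calculation gives a barrier of 29.5 kcal/mol above the minimum at the reactant end of the path, in electronic energy at ωB97M-V/def2-TZVP//B3LYP-D3(BJ)/def2-SVP in the gas phase. The path itself shows a barrier of 30.0 kcal/mol above the minimum at the reactant end of the path, in electronic energy at B3LYP-D3(BJ)/def2-SVP in the gas phase. The blind forecast of 30.0 kcal/mol for the barrier in electronic energy above the minimum at the reactant end of the path at B3LYP-D3(BJ)/def2-SVP in the gas phase was exactly right, which counts as a hit.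

What remains? The path goes on beyond the point at 56% of the stretch of the path in which the bonds change: the energy there is still 7.8 kcal/mol above the minimum at the product end of the path. The step as a whole has a 22.2 kcal/mol reaction energy between the minima at the two ends of the path, in electronic energy at B3LYP-D3(BJ)/def2-SVP in the gas phase.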